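`C[Si](C)(C)[N:8]=[N+:3]=[N-:1].COC[CH:4]=[CH2:2]>>COC[C@H:4]1[N:1]=[N:3][N:8]([Si](C)(C)C)[CH2:2]1`

`C[Si](C)(C)[N:8]=[N+:3]=[N-:1].O=C[CH:4]=[CH2:2]>>C[Si](C)(C)[N:8]1[N:3]=[N:1][C@H:4](C=O)[CH2:2]1`

Read from left to right, both reactions drawn here are of one class: each is a 1,3-dipolar cycloaddition of an azide to an alkene.

Common to the methoxymethyl member and the formyl member is the azide, trimethylsilyl azide: a chain of three nitrogens in which N8 carries the silicon, N3 is the central atom and N1 the terminal one. Also common is the alkene unit of the partner, a carbon-carbon double bond C2-C4 in which C2 is an unsubstituted methylene end. In both reactions two bonds form, N8-C2 and N1-C4, and no bond breaks as drawn. C2-C4 drops to a single bond, and N8-N3 drops to a single bond. The one group that is changed stands on C4, an atom that gains a bond. In the methoxymethyl member, C4 carries a methylene joined to an ether oxygen that bears a methyl group; in the formyl member, C4 carries a carbonyl carbon with one hydrogen and a double bond to oxygen. Each product is a ring of five atoms, N8, N3, N1, C4 and C2, with a nitrogen-nitrogen double bond between N3 and N1 and the trimethylsilyl group on N8. Each product is drawn with a single configuration at C4.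

Electronic energy and the gas phase apply to every barrier here; gaps of 1.0 kcal/mol or less are left uncalled; a barrier means, for both members, the height above the separated molecules; the geometries come from B3LYP-D3(BJ)/def2-SVP for both levels.

At M06-2X/def2-TZVP the barrier is 24.6 kcal/mol for the methoxymethyl member and 19.5 kcal/mol for the formyl member, a gap of 5.1 kcal/mol with the formyl member as the lower.

The methoxymethyl member's barrier stands at 22.3 kcal/mol and the formyl member's at 17.4 kcal/mol at ωB97M-V/def2-TZVP, a gap of 4.9 kcal/mol with the formyl member as the lower.

Set against M06-2X/def2-TZVP, ωB97M-V/def2-TZVP moves the methoxymethyl member's barrier by -2.3 kcal/mol and the formyl member's by -2.1 kcal/mol; the gap, the formyl member's barrier less the methoxymethyl member's, goes from -5.1 kcal/mol to -4.9 kcal/mol: a move of 0.2 kcal/mol.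

Across 490 counted pairs of 505 reactions in this class, 2.3 kcal/mol is the median size of a barrier's move and 0.2 kcal/mol that of a gap's; eight of ten gaps move by 0.4 kcal/mol or less; counted over the 271 pairs whose gap is called at M06-2X/def2-TZVP: the same order at ωB97M-V/def2-TZVP in 256, the other order in none, too close to call in 15; this pair is among those counted.

When a further pair of the class is taken up, take the gap at M06-2X/def2-TZVP as the estimate of the gap at ωB97M-V/def2-TZVP, usually to within 0.4 kcal/mol; a barrier by itself moves by 2.3 kcal/mol in the median, at least twice as far as a gap (0.2 kcal/mol); these numbers leave aside how near either level comes to the truth.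

Worked on this pair: a move of 0.2 kcal/mol, within the allowance of 0.4 kcal/mol; the order of the two holds, with the formyl member the lower at M06-2X/def2-TZVP as at ωB97M-V/def2-TZVP.

How often such an estimate holds was counted on some computed cases of the class; for further cases it may hold less often.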